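Which bonds change in this step? Here is the step: `[Rh+2:3]<-1<-2<-3<-4(<-[cH]5[cH]1[cH-]2[cH]4[cH]53)([O:4]C(=[O:1])C)<-[n:2]1ccc(C(O)=O)cc1-c1oc(c[cH:6]1)C>>[Rh+2:3]<-1<-2<-3<-45(<-[n:2]6ccc(C(=O)O)cc6-c6oc(c[c:6]65)C)(<-[cH]5[cH]1[cH]4[cH-]3[cH]52)<-[O:4]=C([OH:1])C`.

In the drawing Rh3-C6 and H6-O1 form while C6-H6 breaks. What happens here is a metalation of an aromatic carbon by rhodium, with the proton passed to a bound carboxylate. Arrows mark atoms through which ligands lend electrons to the metal, and neighbouring carbons with arrows are held side-on as one unit. Both energies and geometries were produced by a neural network potential named OrbMol v2. At the start Rh3 holds cyclopentadienyl and acetate. N2 of a pyridine ring also holds the metal, and that ring carries a carboxylic acid and, on the carbon beside N2, a furan ring with a methyl group. C6 is the furan carbon beside the one joined to the pyridine ring. At the start C6 touches Rh3, though no bond is drawn. The start is the form with one carboxylate arm free, and the cost of reaching it from the chelate is left out. The whole is a cation with one charge, computed without a counterion.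

The forecaster received the kind of step, the drawing and a short note on the start, and no number. It judged the start already far along the path, with C6 touching Rh3, N2 anchoring the ligand and the acetate held through O4 while O1 stayed free to swing toward H6, leaving a proton shuttle through the six-membered ring of Rh3, O4, the acetate carbon, O1, H6 and C6. It reasoned that the electron-rich furan ring held C6 well on the cationic metal and made H6 acidic, and that the unsubstituted cyclopentadienyl ring left the metal electrophilic and uncrowded, both pointing to a low barrier. The carboxylic acid on the pyridine and the methyl on the furan struck it as too remote to matter much. Against this it set the outward splay of the exocyclic bonds of the five-membered furan ring, which strained the chelate, and the partial reorganisation of the starting contact at C6. For the product it weighed a true rhodium-carbon sigma bond and a chelate, with acetic acid still bound through its carbonyl oxygen, against the lost rhodium-acetate bond, and it judged the step mildly downhill. At the transition state it pictured Rh3-C6 almost formed and C6-H6 clearly stretched, with the proton about midway or a little nearer carbon.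

Now hold that forecast against the calculation. OrbMol v2 approximates ωB97M-V/def2-TZVPD, and a small network trained at that level on similar steps corrected its electronic energies. The electronic energies hold no zero-point energy, and a hydrogen moves in this step. Gas-phase electronic energy is meant, counted from the starting minimum. The step takes a climb of 8.3 kcal/mol to the saddle point. The barrier belongs to a single starting conformer. On the barrier the forecaster gave 8.0 kcal/mol, which is 0.3 kcal/mol too low. The step ends 10.3 kcal/mol below its start. The same profile holds a return barrier of 18.6 kcal/mol. The forecast of -5.0 kcal/mol for the end minus the start ended up 5.3 kcal/mol too high.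

Next, follow the atoms, starting with the bond to the metal. In the reactant form Rh3-C6 is 2.48 Å, at the saddle point 2.18 Å, in the product form 2.02 Å. For Rh3-C6 at the saddle the guess, 2.18 Å, equals what was computed. Then turn to the proton as it leaves carbon. C6-H6 passes from 1.08 Å in the reactant form to 1.29 Å in the transition state. The guess of 1.33 Å for C6-H6 at the saddle point turned out 0.04 Å too long. H6-O1 is 1.35 Å at the transition state and 0.98 Å in the product form. The angle C6-H6-O1 measures 171° in the transition structure.

Finish with the atoms that stay on the metal throughout. In the reactant form Rh3-O4 is 2.03 Å, at the saddle point 2.07 Å, in the product form 2.14 Å. Rh3-N2 comes to 2.10 Å in the transition structure, against 2.10 Å in the reactant form and 2.11 Å in the product form. The angle N2-Rh3-C6 is 79° at the saddle point and 79° in the product form. The angle O4-Rh3-C6 measures 98° at the saddle point. The remaining steps of the cycle were not computed.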